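`[CH2:3]1[N:4]([CH2:1][CH2:6][CH2:7][CH2:5]1)[CH2:2][C@@H]1N(C(Cc2csc3c2cc(cc3)Cl)=O)CCCC1`

We begin with the groups around the ring we care about. N4 carries the methylene C2, and C2 leads straight to a stereocentre, a ring carbon of another piperidine. The nitrogen of that neighbouring ring is an amide nitrogen, and its carbonyl leads through a further methylene to a benzothiophene with a chlorine on its benzene ring. Here is the whole molecule on the board: `[CH2:3]1[N:4]([CH2:1][CH2:6][CH2:7][CH2:5]1)[CH2:2][C@@H]1N(C(Cc2csc3c2cc(cc3)Cl)=O)CCCC1`.

What happens here is a piperidine ring moving out of its chair. The atoms that move are N4, C1, C6, C7, C5 and C3, joined in a loop through the bonds N4-C1, C1-C6, C6-C7, C7-C5, C5-C3 and C3-N4. C1 and C3 flank the nitrogen, and C7 sits across the ring from it. The ring carbons carry only hydrogens, and the amide and the benzothiophene hang from C2, outside the loop. The source of both energies and geometries is OrbMol v2, which is a neural network potential.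

The drawing leaves several things open. Where does C2 stand on N4 at the outset, axial or equatorial? Which shape does the ring reach when it leaves the chair? Does N4 stay pyramidal on the way, and does the total pucker grow or hold?

C2 on N4 is equatorial in the starting chair. The ring sets out as a chair and ends as a twist-boat. Now we track N4, and then the whole loop. The angle sum at N4 goes from about 335° in the chair to 341° at the transition state and to about 335° in the twist-boat. In the chair the total pucker of the ring is 0.57 Å, at the transition state 0.57 Å, in the twist-boat 0.77 Å.

The potential imitates ωB97M-V in def2-TZVPD. That leaves the energies: how much does the climb cost, and where does the ring settle? The zero is the first minimum, with gas-phase electronic energy. We write down a barrier of 12.4 kcal/mol for the climb. The path was followed from a single starting conformer. The end lies 7.4 kcal/mol above the start. We add 5.0 kcal/mol for the reverse step to the board. This is the first leg of a ring inversion; the way on to the other chair was not computed.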